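Start with the bonds, and read them off the drawing: `C[C-:4](C)[N+:9]#[C:8]C1CC1.CN(C)[C:3]#[N:2]>>CN(C)[C:3]1=[N:2][C:4](C)(C)[N:9]=[C:8]1C1CC1`. C8-C3 and C4-N2 have to form, and no bond has to break. C3-N2 and C8-N9 are each a triple bond on the left and a double bond on the right. The step drawn here, read from left to right, is a 1,3-dipolar cycloaddition of a nitrile ylide to a cyano group. Partner A is `C[C-:4](C)[N+:9]#[C:8]C1CC1`, which bears C4, C8 and N9, and partner B is `CN(C)[C:3]#[N:2]`, which bears N2 and C3.

What sits on the reacting atoms? C4 carries two methyl groups and the formal negative charge, and N9 carries the formal positive charge. C8 bears a cyclopropyl ring, and C3 bears a dimethylamino group. The product, `CN(C)C1=NC(C)(C)N=C1C1CC1`, holds a five-membered ring. You now have some open questions. Do the two new bonds grow in one go, or does one wait for the other? How far along the path does the saddle point lie? Which partner gives electrons, and what does it cost to bend each partner into shape?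

Take the geometry of the saddle point. The calculation finds lengths of 2.28 Å for C8-C3 and 2.28 Å for C4-N2 at the transition state, and the structure has a single imaginary frequency of 341i cm-1. To say how far each bond has come, you need a convention: bond orders are Wiberg bond orders in the IAO basis and charges are IAO charges, at B3LYP-D3(BJ)/def2-SVP. The two new contacts carry a bond order of 0.28 for C8-C3 at the transition state and a bond order of 0.21 for C4-N2. In the old framework, C3-N2 shows a bond order of 2.51 for C3-N2, and C4-N9, drawn single on both sides, shows a bond order of 1.47 for C4-N9. Now put that on a scale from start to finish: C8-C3 has made 28% of its change in bond order, and C4-N2 has made 22% of its change in bond order. Does one bond wait, then? Along the path C8-C3 and C4-N2 change together, and along the path the bonds change in one stage. The structure has a synchronicity of 0.87 at the transition state. And the position on the path? The saddle point is early.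

Which way does the charge move? Partner A has given up 0.15 e of charge at the transition state, and partner B has taken up 0.15 e of charge at the transition state.

Now you can ask how high the step is. Here is the convention for energies: unless something else is named, an energy here is an electronic energy at ωB97M-V/def2-TZVP on geometries from B3LYP-D3(BJ)/def2-SVP in the gas phase and a barrier is counted from the complex of the two partners. The calculation gives a 12.9 kcal/mol barrier at ωB97M-V/def2-TZVP//B3LYP-D3(BJ)/def2-SVP in the gas phase, in electronic energy, above the complex of the two partners. What about the bending of each partner? The electronic distortion energy of partner B at B3LYP-D3(BJ)/def2-SVP in the gas phase, 10.7 kcal/mol, is smaller than that of partner A, 15.0 kcal/mol. For the whole balance of bending and attraction, the 15.0 kcal/mol of electronic energy to distort partner A, the 10.7 kcal/mol of electronic energy to distort partner B and the electronic interaction energy of -21.6 kcal/mol between them add up to the barrier of 4.1 kcal/mol in electronic energy above the separated molecules at B3LYP-D3(BJ)/def2-SVP in the gas phase.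

Where does the step end, once the ring has closed? The computed path finishes with a -63.9 kcal/mol reaction energy at ωB97M-V/def2-TZVP//B3LYP-D3(BJ)/def2-SVP in the gas phase, in electronic energy, between the minima at the two ends of the path.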